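`N#Cc1cccc([C@@H:1]2[CH:7]=[CH:9][CH:4]=[CH:3]2)c1`

Bonds to track: H1-C1 breaks and H1-C3 forms. That is the whole step as far as atoms changing partners goes: one hydrogen leaves C1 and ends up on the neighbouring ring carbon C3.

The starting structure is `N#Cc1cccc([C@@H:1]2[CH:7]=[CH:9][CH:4]=[CH:3]2)c1`. C1 is the saturated carbon of a five-membered ring. It carries H1 and the aryl group, a benzene ring with a cyano group on it. The other four ring carbons make up two double bonds, drawn at C7-C9 and C4-C3. The product is `N#Cc1cccc([C:1]2=[CH:7][CH:9]=[CH:4][CH2:3]2)c1`. Now C3 is the saturated carbon, holding the former H1 beside the hydrogen it already had, and C1 has become part of the diene.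

The double bonds have to be redrawn to go with that. C1-C7 rises to a double bond. C7-C9 drops to a single bond. C9-C4 rises to a double bond. C4-C3 drops to a single bond. The aryl group stays on C1 throughout, and the cyano group is untouched.

Note to self on how the energies were obtained. The saddle point and the minima on both sides were optimised at B3LYP-D3(BJ)/def2-SVP in the gas phase. The other levels are single points on those geometries. Convention for these notes: what follows is electronic energy at B3LYP-D3(BJ)/def2-SVP in the gas phase wherever nothing else is named, with each barrier counted from the reactant at its lowest located minimum.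

Questions I want answered. How high is the barrier for moving H1 across? How does that number differ when the level is swapped and the geometries are kept? What does each level give for the reaction energy?

Shifts, going through the three other levels by name. For the level without the dispersion term, set against B3LYP-D3(BJ)/def2-SVP, B3LYP/6-31G(d)//B3LYP-D3(BJ)/def2-SVP raises the barrier, counted from the reactant at its lowest located minimum, by 1.8 kcal/mol, both in electronic energy in the gas phase. With the dispersion term in the same basis set, set against B3LYP-D3(BJ)/def2-SVP, B3LYP-D3(BJ)/6-31G(d)//B3LYP-D3(BJ)/def2-SVP raises the barrier, counted from the reactant at its lowest located minimum, by 2.7 kcal/mol, both in electronic energy in the gas phase. For the triple-zeta single point, set against B3LYP-D3(BJ)/def2-SVP, B3LYP-D3(BJ)/def2-TZVP//B3LYP-D3(BJ)/def2-SVP raises the barrier, counted from the reactant at its lowest located minimum, by 1.2 kcal/mol, both in electronic energy in the gas phase.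

Now the barriers themselves, with the geometry's own level heading the list. For the H1 transfer, the barrier in electronic energy above the reactant at its lowest located minimum in the gas phase, always with the saddle point and the minima on both sides as optimised at B3LYP-D3(BJ)/def2-SVP, comes to 23.5 kcal/mol at B3LYP-D3(BJ)/def2-SVP, 25.3 kcal/mol at B3LYP/6-31G(d), 26.3 kcal/mol at B3LYP-D3(BJ)/6-31G(d) and 24.8 kcal/mol at B3LYP-D3(BJ)/def2-TZVP.

Reaction energies go in the same order of levels. The geometry's own level yields a -7.4 kcal/mol reaction energy in electronic energy between the separate, relaxed molecules of the two sides at B3LYP-D3(BJ)/def2-SVP in the gas phase. Next on my list is a -7.9 kcal/mol reaction energy in electronic energy between the separate, relaxed molecules of the two sides at B3LYP/6-31G(d)//B3LYP-D3(BJ)/def2-SVP in the gas phase. Then there is a -7.4 kcal/mol reaction energy in electronic energy between the separate, relaxed molecules of the two sides at B3LYP-D3(BJ)/6-31G(d)//B3LYP-D3(BJ)/def2-SVP in the gas phase. The remaining entry is a -6.8 kcal/mol reaction energy in electronic energy between the separate, relaxed molecules of the two sides at B3LYP-D3(BJ)/def2-TZVP//B3LYP-D3(BJ)/def2-SVP in the gas phase.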